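`Fc1cc(F)cc([C:5](=[CH2:2])[N-:8][N+:9]#[C:1]c2ccccc2)c1`

The one bond I have to make is C1-C2, and I read it off the drawing: `Fc1cc(F)cc([C:5](=[CH2:2])[N-:8][N+:9]#[C:1]c2ccccc2)c1>>Fc1cc(F)cc([C:5]2=[N:8][N:9]=[C:1](c3ccccc3)[CH2:2]2)c1`. The step drawn here, read from left to right, is a 1,5-electrocyclisation of an N-vinyl nitrile imine.

I take the left side. C2 is a methylene end, doubly bonded to C5. C5 also carries the difluorophenyl ring and N8. N8 bears the negative formal charge. N9 bears the positive formal charge and is triply bonded to C1. C1 carries the phenyl ring. So the chain runs C2, C5, N8, N9, C1, and its two ends are C2 and C1. Joining them closes a ring.

Now the right side. The ring in the product has five members, two of them nitrogen. C1 is bonded to N9, C2 and the phenyl ring. C5 is bonded to N8, C2 and the difluorophenyl ring. C2 links C1 and C5. N8 and N9 are neutral here.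

That gives me the rest of the bookkeeping. C5-C2 drops to a single bond. N8-C5 rises to a double bond. C1-N9 goes from triple to double as drawn. No bond breaks outright in the drawing. I commit to that list and move on.

Now I walk the path from the reactant end. What follows is electronic energy at B3LYP-D3(BJ)/def2-SVP in the gas phase wherever nothing else is named, with each barrier counted from the minimum at the reactant end of the path. By bond order is meant the Wiberg bond order in the IAO basis.

My eye goes to C1-C2, the gap between the two chain ends. 24% into the stretch of the path in which the bonds change, the electronic energy at B3LYP-D3(BJ)/def2-SVP in the gas phase stands at 16.2 kcal/mol above the minimum at the reactant end of the path; C1-C2 is 2.48 Å long (bond order 0.24).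

Where in the stretch does the transition state lie? The transition state comes at 31% of the stretch of the path in which the bonds change.

How high is that point? The calculation gives a barrier in electronic energy above the minimum at the reactant end of the path at B3LYP-D3(BJ)/def2-SVP in the gas phase that comes to 16.5 kcal/mol. Right beside it stands a barrier in electronic energy above the minimum at the reactant end of the path at ωB97M-V/def2-TZVP//B3LYP-D3(BJ)/def2-SVP in the gas phase that comes to 13.3 kcal/mol.

How far has the bond change come at that point? Judged by how far the bond change has come at the transition state, 26% (under 40% early, over 60% late), the transition state is early; the per cent of the stretch says where it lies on the way, which is another measure.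

I note the shape of the whole change. Along the path the bonds change in one stage.

I stay with C1-C2. Where does it reach the midpoint of its change? C1-C2 reaches half of its change at 48% of the stretch of the path in which the bonds change.

I read C1-C2 once more, further on in the stretch. 75% into the stretch of the path in which the bonds change, the electronic energy at B3LYP-D3(BJ)/def2-SVP in the gas phase stands at 4.4 kcal/mol below the minimum at the reactant end of the path; C1-C2 is 1.92 Å long (bond order 0.82). The point at 75% of that stretch is not the path's end: its energy stands 37.0 kcal/mol above the minimum at the product end of the path. The step as a whole carries a reaction energy of -41.4 kcal/mol in electronic energy between the minima at the two ends of the path at B3LYP-D3(BJ)/def2-SVP in the gas phase. With the geometries unchanged, a better level, ωB97M-V/def2-TZVP, gives this step a reaction energy of -51.8 kcal/mol.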